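Groups on the reacting atoms, as drawn in `CCC(=O)[C:5]([O:3][CH2:9][C:6]#[CH:8])=[CH2:2]>>CCC(=O)[C:5](=[O:3])[CH2:2][CH:8]=[C:6]=[CH2:9]`: C5 carries three things, the doubly bonded methylene C2, the ether oxygen O3, and a ketone carbonyl carbon with an ethyl group on its other side. That ketone carbon has no label, but it sits right next to C5. C2 is a terminal methylene, with two hydrogens and C5 as its only carbon neighbour. O3 links C5 to C9. C9 is a methylene too, bonded to O3 and to C6. C6 is the inner alkyne carbon and C8 the terminal one, with a single hydrogen on it. So the reactant `[CH:8]#[C:6][CH2:9][O:3][C:5](=[CH2:2])C(=O)CC` is an enol ether with a propargyl group on its oxygen and a ketone on the enol carbon C5.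

The product `[CH2:9]=[C:6]=[CH:8][CH2:2][C:5](=[O:3])C(=O)CC` has two adjacent carbonyl groups. C5 is now a carbonyl carbon, double bonded to O3 and still next to the ketone carbon. C2 is a methylene between C5 and C8, C8 carries one hydrogen, C6 is the central allene carbon, and C9 is the terminal methylene of the allene.

As drawn, from left to right, this step is a propargyl Claisen-type [3,3]-sigmatropic rearrangement to an allene.

Now the bonds, one at a time. C2-C8 forms: this new carbon-carbon bond joins the methylene end of the enol ether to the alkyne end. O3-C9 breaks: the propargyl methylene is lost from the oxygen. The drawn bonds around these two change as well. C5-O3 rises to a double bond, so the ether oxygen becomes a carbonyl oxygen. C2-C5 drops to a single bond. C9-C6 rises to a double bond. C6-C8 is a triple bond in the reactant and a double bond in the product. The ketone carbonyl and the ethyl group stay as they are in both structures.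

Walk the reacting atoms in sequence: C2, C5, O3, C9, C6, C8, and back to C2. At the saddle point they form a ring of six atoms. Both drawn molecules are open chains. What remains to ask is how far along the path from one to the other the saddle point lies.

How far a bond has come means the share that it has made of its change in Wiberg bond order between the path's two ends; energies are electronic, at B3LYP-D3(BJ)/def2-SVP, in the gas phase, counted from the minimum at the reactant end of the path. The barrier comes to 25.6 kcal/mol, the reaction energy to -22.6 kcal/mol. The saddle point in numbers: C2-C8 2.02 Å (bond order 0.43) and O3-C9 1.64 Å (bond order 0.66). There the two forming and breaking bonds have come 37% of their way on the mean; in its class, 206 steps computed alike, the median is 39% and eight of ten lie between 35% and 40%: this step lies inside that span. Cut in two at their median reaction energy, -23.6 kcal/mol, these steps part so: the more downhill half has its saddle points at a median of 38%, the other half at 40%: in this class the bonds have come less far at the saddle points of the more downhill steps; this step is of the less downhill half. From class to class: of the 167 classes computed alike, the third whose median reaction energies are the most downhill (-107.9 kcal/mol to -35.0 kcal/mol) has its classes' saddle points at a median of 26%, the middle third 39%, the third at the uphill end (-7.8 kcal/mol to +38.4 kcal/mol) 51%; this step's class, at -23.6 kcal/mol, is of the middle third; for related steps textbooks know this direction, the more downhill the earlier the saddle point, as the Hammond postulate. On a next step of this step's class allow for 4 points to either side of the class's median: eight of ten or more of its steps lie within that; less far the more downhill that next step is.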